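Let us begin with what the forecaster could see, and what it could not. It had the drawn structures and the bonds that change, and it had no energy and no distance from the calculation. So we write the step on the board: `Clc1ccccc1[N:6]=[N+:8]=[N-:3].O=C(C(F)(F)F)[CH:1]=[CH2:7]>>O=C(C(F)(F)F)[C@@H:1]1[N:3]=[N:8][N:6](c2ccccc2Cl)[CH2:7]1`. The step drawn here, read from left to right, is a 1,3-dipolar cycloaddition of an azide to an alkene. Here partner A is `[N-:3]=[N+:8]=[N:6]c1ccccc1Cl`, which bears N3, N6 and N8, and partner B is `[CH2:7]=[CH:1]C(=O)C(F)(F)F`, which bears C1 and C7.

Let us read the drawing slowly. N6 carries the chlorinated benzene ring, N8 is the central nitrogen and N3 is the terminal one. C1 carries the carbonyl group with its trifluoromethyl group, and C7 is the methylene end of the double bond. The new bonds are N6-C7 and N3-C1. In the drawn product, C7-C1 drops to a single bond, and so does N6-N8. The product is a five-membered ring.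

Now the forecaster's reasoning. The forecaster reasoned that the trifluoromethyl ketone would pull density out of the alkene, and especially from C7. It expected N6-C7 to be the shorter of the two forming bonds at the transition state. The forecaster reasoned that this bond would join the exposed terminal carbon and would benefit from the polarisation of the alkene. It expected N3-C1 to stay longer because that bond would have to reach the carbon carrying the acyl group. The forecaster thought that the activated alkene should give a moderate electronic barrier. It reasoned that a free energy counted from the complex would add the cost of freezing the two partners into the cyclic arrangement. The forecaster expected both forming bonds to stay long compared with their final lengths, so the transition state should lie on the early side of the path.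

Now we turn to the calculation. Along the path the bonds change in one stage. At the saddle point, the optimised structure has N6-C7 measuring 1.98 Å at the transition state. The forecast of 2.10 Å for N6-C7 was 0.12 Å too long, which counts as a hit. The other new bond appears with N3-C1 measuring 2.27 Å. The forecast of 2.35 Å for N3-C1 was 0.08 Å too long, which counts as a hit. For scale, the calculation has N6-C7 measuring 1.47 Å at the product end of the path and N3-C1 measuring 1.51 Å.

How far have the bonds come? We need a yardstick for that question: by bond order is meant the Wiberg bond order in the IAO basis, by charge the IAO charge, at B3LYP-D3(BJ)/def2-SVP. The saddle point carries an N6-C7 bond order of 0.43 at the transition state and an N3-C1 bond order of 0.29. Among the bonds already present in the partners, we read an N6-N8 bond order of 1.36, a C7-C1 bond order of 1.44 and an N3-N8 bond order of 2.16. N6-C7 has covered 45% of the way to its product bond order, and N3-C1 has covered 31% of the way to its product bond order. On average the two forming bonds stand at 38% of their change in bond order. The blind forecast that the transition state would be early holds: the saddle point is early.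

Next we look at the frontier orbitals of the pair, where the gap from the HOMO of partner A to the LUMO of partner B at B3LYP-D3(BJ)/def2-SVP, 3.8 eV, is smaller than the gap from the HOMO of partner B to the LUMO of partner A at B3LYP-D3(BJ)/def2-SVP, 6.7 eV.

That brings us to the energies. Unless something else is named, barriers are counted from the complex of the two partners and given in free energy (harmonic, 1 M), in the gas phase, at ωB97M-V/def2-TZVP//B3LYP-D3(BJ)/def2-SVP. Between the two ends of the path stands a reaction energy of -15.8 kcal/mol between the minima at the two ends of the path, in free energy (harmonic, 1 M) at ωB97M-V/def2-TZVP//B3LYP-D3(BJ)/def2-SVP in the gas phase. At the saddle point, the calculation needs 18.6 kcal/mol of electronic energy to distort partner A into its transition-state shape at B3LYP-D3(BJ)/def2-SVP in the gas phase. It also needs 7.1 kcal/mol of electronic energy to distort partner B into its transition-state shape at B3LYP-D3(BJ)/def2-SVP in the gas phase. Against these costs stands an electronic interaction energy of -18.4 kcal/mol between the two distorted partners at the transition state at B3LYP-D3(BJ)/def2-SVP in the gas phase. The electronic profile shows a 7.2 kcal/mol barrier above the separated molecules, in electronic energy at B3LYP-D3(BJ)/def2-SVP in the gas phase. The board now carries a 19.7 kcal/mol barrier above the complex of the two partners, in free energy (harmonic, 1 M) at ωB97M-V/def2-TZVP//B3LYP-D3(BJ)/def2-SVP in the gas phase. The blind forecast of 24.0 kcal/mol for the barrier in free energy (harmonic, 1 M) above the complex of the two partners at ωB97M-V/def2-TZVP//B3LYP-D3(BJ)/def2-SVP in the gas phase was 4.3 kcal/mol too high.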